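The question is how high the barrier of the step `CN[C@@H:8](CO)[C:5]#[N:6]>>CN[C@@H:8](CO)[N+:6]#[C-:5]` lies and what allowance belongs to a next step of its kind. A carbon-nitrogen bond forms and a carbon-carbon bond breaks: this step and the other members of its class, steps that start from one molecule, taken from two public data sets and computed anew, share this pattern of bonds. Of a structure only the changing bonds, and which of them have an atom in common, decide on membership; 10 non-hydrogen atoms is the largest member's size. The answer starts at C8, the stereocentre of the reactant `CN[C@H:8]([C:5]#[N:6])CO`, which carries four groups: a hydrogen, a methylamino group bound through its nitrogen, a hydroxymethyl group bound through its carbon, and the cyano group bound through C5. The nitrogen next to C8 bears a methyl group and a hydrogen, and the carbon next to C8 bears two hydrogens and a hydroxyl group. Within the cyano group, C5 and N6 share a triple bond; C5 is the atom joined to C8, and N6 is the terminal atom. The reactant is an open chain with no ring and no formal charge. One molecule goes over into one isomer, and the three reacting atoms are C8, C5 and N6. The C8-C5 bond breaks, and the C8-N6 bond forms. New in the product `[C-:5]#[N+:6][C@H:8](CO)NC` is the isocyano group: N6 is now joined to C8 and bears a formal positive charge, while C5 is now the terminal atom and bears a formal negative charge. The geometries come from B3LYP-D3(BJ)/def2-SVP; the barriers, electronic energies in the gas phase, count from the minimum at the reactant end of the path. -0.9 kcal/mol: by so much this step's barrier moves from B3LYP/def2-SVP, 49.8 kcal/mol, to B3LYP-D3(BJ)/def2-SVP, 48.9 kcal/mol. Eight of ten of the 297 steps of its class computed alike show a move between -1.0 kcal/mol and +0.4 kcal/mol, with a median of -0.3 kcal/mol: this step lies inside that span. A small median move, -0.3 kcal/mol: the allowance is what to mind; for a next step of this class computed alike, add the class's median to its barrier at B3LYP/def2-SVP and allow 0.7 kcal/mol either way for the barrier at B3LYP-D3(BJ)/def2-SVP: eight of ten or more of the counted steps lay inside. Taken as it is, this step's barrier at B3LYP/def2-SVP misses the one at B3LYP-D3(BJ)/def2-SVP by 0.9 kcal/mol; adding the median gives 49.5 kcal/mol and leaves 0.6 kcal/mol: within the allowance. This step belongs to the 297 steps counted.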